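I start with what is drawn. The first member is `C=N[CH:7]([N:9]=C)[O:5][CH:4]=O`, the second `C=[N:9][CH2:7][O:5][CH:4]=O`. In both, C7 carries the formate oxygen O5 and the imine nitrogen N9. O5 is tied to the formyl carbon C4. The one change sits on C7 itself: a methylideneamino group in one member, a hydrogen in the other. C7 is a reacting atom.

What has to happen? C4-N9 forms. The bond from C4 to O5 breaks. C7-N9 breaks. C7-O5 rises to a double bond. The reacting atoms C4, O5, C7 and N9 form a ring of four atoms at the transition state. The full step reads `C=N[CH:7]([N:9]=C)[O:5][CH:4]=O>>C=N[CH:7]=[O:5].C=[N:9][CH:4]=O`, and for the other member `C=[N:9][CH2:7][O:5][CH:4]=O>>[O:5]=[CH2:7].C=[N:9][CH:4]=O`.

Before any number, the forecast made from the structures alone. The forecaster reasoned that C7 would take on positive character as its bond to N9 stretches. It reasoned that the lone pair of the extra nitrogen next to C7 could donate into that emerging vacancy. The forecaster argued that the new carbonyl would be conjugated with that nitrogen in the product, and that part of this help should be felt at the transition state. With hydrogen, the forecaster thought that only O5 would support C7. It expected the methylideneamino member to have the lower barrier, by a moderate gap.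

I fix the convention: what follows is electronic energy at ωB97M-V/def2-TZVP on geometries from B3LYP-D3(BJ)/def2-SVP in the gas phase wherever nothing else is named, with each barrier counted from the minimum at the reactant end of the path. On the direction, the blind forecast that the methylideneamino member would have the lower barrier holds: the barrier in electronic energy above the minimum at the reactant end of the path at ωB97M-V/def2-TZVP//B3LYP-D3(BJ)/def2-SVP in the gas phase for the hydrogen member, 43.5 kcal/mol, is higher than that for the methylideneamino member, 35.4 kcal/mol. Now the size of the gap. The blind forecast of 3.0 kcal/mol for the gap by which the methylideneamino member would lie below the other, both barriers taken in electronic energy above the minimum at the reactant end of the path at ωB97M-V/def2-TZVP//B3LYP-D3(BJ)/def2-SVP in the gas phase, came out 5.1 kcal/mol too small. Computed directly, the barrier in electronic energy above the minimum at the reactant end of the path at ωB97M-V/def2-TZVP//B3LYP-D3(BJ)/def2-SVP in the gas phase of the methylideneamino member lies 8.1 kcal/mol below that of the hydrogen member.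

I go to the transition states next, bond by bond. A note on terms: bond orders are Wiberg bond orders in the IAO basis, at B3LYP-D3(BJ)/def2-SVP. The changed group stands on C7. I ask about C7-N9, and the two members are about the same in the C7-N9 distance and the share of its change in bond order that C7-N9 has made, all at the transition state. Within the methylideneamino member, at the transition state of the methylideneamino member, C4-N9 is further along than C7-N9, and at the transition state of the methylideneamino member, C4-N9 and O5-C4 are about equally far along. Within the hydrogen member, at the transition state of the hydrogen member, C7-N9 is less advanced than C4-N9. Then the new bond to nitrogen: the share of its change in bond order that C4-N9 has made at the transition state of the methylideneamino member, 65%, is smaller than that at the transition state of the hydrogen member, 71%. For the breaking bond at the formyl carbon, O5-C4 at the transition state of the methylideneamino member, 1.85 Å, is shorter than C4-O5 at the transition state of the hydrogen member, 1.92 Å. As for the place on the path, the transition state is central in both members. Where does each step end? In the calculation, the reaction energy in electronic energy between the minima at the two ends of the path at ωB97M-V/def2-TZVP//B3LYP-D3(BJ)/def2-SVP in the gas phase for the methylideneamino member, 11.5 kcal/mol, is lower than that for the hydrogen member, 20.1 kcal/mol.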